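The forecaster saw the two structures, the bonds that change, the level and the medium. It saw no number of the calculation. I start where it started, with the step as drawn: `[CH2:9]=[S+:1][O-:3].CCOC(=O)[C:2]#[CH:4]>>CCOC(=O)[C:2]1=[CH:4][CH2:9][S:1][O:3]1`.

The step drawn here, read from left to right, is a 1,3-dipolar cycloaddition of a sulfine (a thiocarbonyl oxide) to an alkyne.

Partner A is `[CH2:9]=[S+:1][O-:3]`, which bears S1, O3 and C9, and partner B is `[CH:4]#[C:2]C(=O)OCC`, which bears C2 and C4.

I read the atoms. C9 is the methylene end of partner A and O3 is its other end. S1 stands between them, with a formal positive charge on S1 and a formal negative charge on O3. In partner B, C2 carries the ester group and C4 carries the terminal hydrogen. Two bonds form, C9-C4 and O3-C2, and a five-membered ring closes.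

Now the forecast. The forecaster pictured a small, polarizable dipole and an alkyne activated by the ester, and it expected a good electronic match. It judged that the barrier should stay below that of an unactivated alkyne. It also expected some cost from distortion at the terminal hydrogen and, mistakenly, from lost conjugation of the ester, which in fact stays conjugated with C2-C4 in the product. The forecaster reasoned that C9 should act as the nucleophilic end of the dipole. C4, remote from the ester, should be the end that a nucleophile attacks. The forecaster concluded that C9-C4 should be the shorter of the two forming bonds at the saddle point. The oxygen end should be the less willing partner, and the ester should shield C2 somewhat. The forecaster argued that a strongly exothermic ring closure should have an early transition state, with both forming bonds still long.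

I turn to the calculation and take the geometry. It locates a saddle point with a single imaginary frequency of 441i cm-1. Along the path the bonds change in one stage.

The optimised structure has a C9-C4 distance of 2.05 Å at the transition state. The forecast of 2.20 Å for C9-C4 came out 0.15 Å too long, which counts as a hit.

Next I look at the oxygen end, where the saddle point shows an O3-C2 distance of 2.47 Å. The forecast of 2.55 Å for O3-C2 came out 0.08 Å too long, which counts as a hit.

How far have the two bonds come? Bond orders are Wiberg bond orders in the IAO basis and charges are IAO charges, at B3LYP-D3(BJ)/def2-SVP. The saddle point carries C9-C4 with a bond order of 0.43 at the transition state and O3-C2 with a bond order of 0.19. C9-C4 stands at 42% of its change in bond order, and O3-C2 stands at 18% of its change in bond order. The two forming bonds have made 30% of their change in bond order on average. The blind forecast that the transition state would be early holds: the saddle point is early.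

I commit to that and look at the two bonds side by side. At the transition state, C9-C4 is further along than O3-C2. The imaginary mode speaks to the same pair: of the stretching of the two forming bonds in the imaginary mode, C9-C4 makes up 90%.

How much charge has moved between the partners? The saddle point holds a net charge of 0.01 e on partner A at the transition state and a net charge of -0.01 e on partner B at the transition state.

Which pair of frontier orbitals sits closer? The gap from the HOMO of partner B to the LUMO of partner A at B3LYP-D3(BJ)/def2-SVP, 5.5 eV, is smaller than the gap from the HOMO of partner A to the LUMO of partner B at B3LYP-D3(BJ)/def2-SVP, 5.9 eV.

Now I need energies. Unless something else is named, an energy here is an enthalpy at ωB97M-V/def2-TZVP on geometries from B3LYP-D3(BJ)/def2-SVP in the gas phase, and a barrier is counted from the separated molecules. Across the whole step, the calculation arrives at a -52.3 kcal/mol reaction energy in enthalpy between the separate, relaxed molecules of the two sides at ωB97M-V/def2-TZVP//B3LYP-D3(BJ)/def2-SVP in the gas phase.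

What does bending the partners cost, and what comes back? The 11.7 kcal/mol of electronic energy to distort partner A, the 8.1 kcal/mol of electronic energy to distort partner B and the electronic interaction energy of -11.8 kcal/mol between them add up to the barrier of 8.0 kcal/mol in electronic energy above the separated molecules at B3LYP-D3(BJ)/def2-SVP in the gas phase.

One number remains, the climb itself. In the calculation it comes to a barrier of 19.6 kcal/mol in enthalpy above the separated molecules at ωB97M-V/def2-TZVP//B3LYP-D3(BJ)/def2-SVP in the gas phase. The blind forecast of 14.0 kcal/mol for the barrier in enthalpy above the separated molecules at ωB97M-V/def2-TZVP//B3LYP-D3(BJ)/def2-SVP in the gas phase came out 5.6 kcal/mol too low.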